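Every bond stays in place on both sides of this step, and the fused aromatic core keeps its fluorophenyl and pyridine rings at start and end. `n1ccc(-c2n3c(c[cH:4][c:2](n3)[N:6]3[CH2:3][CH2:5][NH:10][C@@H:9]([CH3:8])[CH2:1]3)nc2-c2ccc(F)cc2)cc1` The saturated ring hangs from C2 of that core through N6, and the moving part is the chain C9-C1-N6-C3-C5-N10, closed into a ring by the bond between C9 and N10. C9 carries the methyl group C8, and N10 carries H10. What happens here is a piperazine ring leaving its chair. The chair is the one in which C8 on C9 is equatorial and H10 on N10 is equatorial. The origin of both energies and geometries is OrbMol v2, a neural network potential.

The forecaster started from the familiar cost of leaving a cyclohexane-like chair, reckoning that shorter carbon–nitrogen bonds and the absence of axial hydrogens on nitrogen changed that picture only modestly. N6 carried the electron-poor fused ring, and the forecaster reasoned that its lone pair spread into that ring and flattened the centre, which then sat partway toward the torsions of the twist form and ought to ease the barrier a little. Conjugation could largely survive the motion, as the aromatic plane could follow N6, while the hydrogen on C4 and the ring nitrogen on the other side held the C1 and C3 groups under some strain that twisting might relieve. The methyl C8, the forecaster thought, would turn roughly isoclinal in a twist form and pick up a gauche penalty against N6 and C5, and the end form would lose a little more as H10 left its favourable start. The forecaster judged that these effects roughly cancelled, with no special help such as an internal hydrogen bond, leaving the barrier just under the cyclohexane figure and the end form near the familiar twist cost.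

The calculation found that the two minima are a chair and a boat-like form. The sum of the three bond angles at N6 goes from about 345° in the chair to 358° at the transition state and to about 360° in the boat-like form. The tilt about N6-C2, counted from flat, measures about 0° in the transition structure. Gas-phase electronic energy is meant, counted from the starting form, unless said otherwise. The path climbs to a saddle point 7.2 kcal/mol above the start in electronic energy and carries a free energy barrier of 7.5 kcal/mol at 298 K (low modes after Grimme). A single starting conformer underlies the barrier. The guess for the barrier in electronic energy, 9.5 kcal/mol, came out 2.3 kcal/mol too high. The second minimum sits 5.1 kcal/mol above the first in electronic energy. For the end minus the start in electronic energy the guess came to 5.5 kcal/mol, 0.4 kcal/mol too high. In free energy at 298 K the end lies at 5.1 kcal/mol against the start. The potential mimics ωB97M-V in def2-TZVPD. The boat-like form sits behind a barrier of 2.1 kcal/mol in electronic energy for the way back. Other ways out of this chair, and the other chair, were not computed.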